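`C[CH:3]=[N+:9]=[N-:2].C[C:4]#[C:1]C(F)(F)F`

We begin with the ring of five atoms in which the bonds change: C3, N9 and N2 from one molecule, C4 and C1 from the other. Let us put the whole step on the board: `C[CH:3]=[N+:9]=[N-:2].C[C:4]#[C:1]C(F)(F)F>>C[C@H:3]1[N:9]=[N:2][C:1](C(F)(F)F)=[C:4]1C`. As drawn, from left to right, this step is a 1,3-dipolar cycloaddition of a diazo compound to an alkyne.

Now we read the left-hand side slowly. In the diazo compound C3 carries a methyl group and a hydrogen, N9 in the middle bears the formal positive charge, and the terminal N2 bears the formal negative charge. In the alkyne C4 carries a methyl group and C1 carries the trifluoromethyl group. On the right-hand side we find a ring of five atoms, with the trifluoromethyl group on C1, bonded to N2, and the methyl group on C4, bonded to C3. The drawing asks for two new bonds: C3-C4 forms and N2-C1 forms, so the ring closes. C3-N9 drops to a single bond, and C4-C1, a triple bond on the left, stands as a double bond on the right.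

What stays open for us is what lies between the two sides: the place of the transition state, its height, and the distances across C3-C4 and N2-C1 beyond it.

Two conventions go up in the corner of the board. Unless something else is named, an energy here is an electronic energy at B3LYP-D3(BJ)/def2-SVP in the gas phase and a barrier is counted from the complex of the two partners. The bond orders are of Wiberg's kind, in the IAO basis.

We walk the path from the reactant end, with our eyes on C3 and N2, the two ends of the diazo unit. Along the path the bonds change in one stage.

Where does the transition state lie? 32% of the stretch of the path in which the bonds change lies before the transition state. And how far have the bond changes come there? Judged by how far the bond changes have come at the transition state, 24% on average (under 40% early, over 60% late), the transition state is early; the per cent of the stretch says where it lies on the way, which is another measure.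

How high does the transition state stand? The calculation finds a 14.8 kcal/mol barrier in electronic energy above the complex of the two partners at B3LYP-D3(BJ)/def2-SVP in the gas phase. Beside it we write a 15.7 kcal/mol barrier in electronic energy above the complex of the two partners at ωB97M-V/def2-TZVP//B3LYP-D3(BJ)/def2-SVP in the gas phase.

We now look past the saddle point at the atom pairs C3, C4 and N2, C1, where at 49% of the stretch of the path in which the bonds change, the electronic energy at B3LYP-D3(BJ)/def2-SVP in the gas phase is 10.1 kcal/mol above the complex of the two partners, with C3-C4 at 2.06 Å (bond order 0.54), N2-C1 at 2.16 Å (0.43). Looking again at C3-C4 and N2-C1, we see that at 97% of that stretch the energy is -37.4 kcal/mol, with C3-C4 at 1.55 Å (bond order 0.97), N2-C1 at 1.57 Å (0.98).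

The path goes on beyond the point at 97% of that stretch: the energy there is still 14.7 kcal/mol above the minimum at the product end of the path. For the step as drawn the calculation returns a reaction energy of -52.1 kcal/mol in electronic energy between the minima at the two ends of the path at B3LYP-D3(BJ)/def2-SVP in the gas phase.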